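Exam question: follow the step `C[N+:2](=[CH2:1])[N-:5]C(=O)C(F)(F)F.FC(F)(F)[C:6]#[CH:7]>>C[N:2]1[CH2:1][C:6](C(F)(F)F)=[CH:7][N:5]1C(=O)C(F)(F)F` from the reactant end of its path to the product end, and say where the transition state lies and how high the barrier is.

The reacting atoms can be read off the drawing. In the azomethine imine `C[N+:2](=[CH2:1])[N-:5]C(=O)C(F)(F)F`, C1 is a methylene end, joined by a double bond to N2. N2 carries a methyl group and the formal positive charge, and a single bond links it to N5. N5 carries the formal negative charge and is bonded to a carbonyl group, whose carbon bears a trifluoromethyl group. In the alkyne `FC(F)(F)[C:6]#[CH:7]`, C6 carries a trifluoromethyl group and C7 carries one hydrogen, and the two carbons are joined by a triple bond.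

Two bonds form, C1-C6 and N5-C7. C1-N2 drops to a single bond. C6-C7 is drawn as a triple bond on the left and as a double bond on the right, with the trifluoromethyl group on C6 and the hydrogen on C7. N2 keeps its methyl group and N5 keeps its carbonyl group, and both formal charges are gone from the drawing of the product. The product as drawn holds a five-membered ring with two neighbouring nitrogens. As drawn, from left to right, this step is a 1,3-dipolar cycloaddition of an azomethine imine to an alkyne.

Unless something else is named, barriers are counted from the complex of the two partners and given in electronic energy, in the gas phase, at B3LYP-D3(BJ)/def2-SVP. The bond orders are of Wiberg's kind, in the IAO basis.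

How far apart do C1 and C6, and N5 and C7, stand on the way up? The point at 26% of the stretch of the path in which the bonds change has an electronic energy at B3LYP-D3(BJ)/def2-SVP in the gas phase of 7.4 kcal/mol above the complex of the two partners, with 2.42 Å for C1-C6 (bond order 0.17), 2.36 Å for N5-C7 (0.18).

Where does the transition state lie? The transition state comes at 36% of the stretch of the path in which the bonds change. Judged by how far the bond changes have come at the transition state, 24% on average (under 40% early, over 60% late), the transition state is early; the per cent of the stretch says where it lies on the way, which is another measure.

How high is the barrier? The calculation gives an 8.1 kcal/mol barrier in electronic energy above the complex of the two partners at B3LYP-D3(BJ)/def2-SVP in the gas phase. Beside it stands a 10.9 kcal/mol barrier in electronic energy above the complex of the two partners at ωB97M-V/def2-TZVP//B3LYP-D3(BJ)/def2-SVP in the gas phase. The path runs in one stage.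

What do C1-C6 and N5-C7 look like on the far side of the transition state? The point at 51% of the stretch of the path in which the bonds change has an electronic energy at B3LYP-D3(BJ)/def2-SVP in the gas phase of 4.8 kcal/mol above the complex of the two partners, with 2.02 Å for C1-C6 (bond order 0.52), 2.12 Å for N5-C7 (0.44).

From the point at 51% of that stretch the energy has 66.1 kcal/mol yet to fall to the minimum at the product end of the path. The whole path carries a reaction energy of -61.3 kcal/mol in electronic energy between the minima at the two ends of the path at B3LYP-D3(BJ)/def2-SVP in the gas phase.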